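Let us start with what is drawn. The dipole `C[N-:5][N+:1]#[C:2]C(F)(F)F` carries a trifluoromethyl group on C2 and a methyl group on N5, with N1 between the two ends. The alkene `[CH2:4]=[CH:3]OC` carries a methoxy group on C3, and C4 is a plain methylene end. In the product `CO[C@H:3]1[CH2:4][N:5](C)[N:1]=[C:2]1C(F)(F)F` the new bonds are C2-C3 and N5-C4, and the molecule as drawn holds a five-membered ring. At the transition state the reacting atoms form a ring of five atoms.

What would one say about the height of the climb from the structures alone? The forecaster reasoned that a fluorinated dipole and an enol ether would pair well as acceptor and donor. It reasoned that this orientation should cost somewhat more than the opposite one, and it expected the dipole to be reactive all the same. For the reaction energy, the forecaster argued that two pi bonds would be traded for two sigma bonds. It expected the energy released to follow from that trade.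

Now we need a convention before any energy goes on the board: unless something else is named, an energy here is an electronic energy at ωB97M-V/def2-TZVP on geometries from B3LYP-D3(BJ)/def2-SVP in the gas phase, and a barrier is counted from the separated molecules. With that fixed, the saddle point stands at a 10.5 kcal/mol barrier in electronic energy above the separated molecules at ωB97M-V/def2-TZVP//B3LYP-D3(BJ)/def2-SVP in the gas phase. On the height of the climb, the blind forecast of 12.0 kcal/mol for the barrier in electronic energy above the separated molecules at ωB97M-V/def2-TZVP//B3LYP-D3(BJ)/def2-SVP in the gas phase lies 1.5 kcal/mol over the calculated value and counts as a hit. The other side of the profile comes out as a -68.6 kcal/mol reaction energy in electronic energy between the separate, relaxed molecules of the two sides at ωB97M-V/def2-TZVP//B3LYP-D3(BJ)/def2-SVP in the gas phase. The blind forecast of -46.0 kcal/mol for the reaction energy in electronic energy between the separate, relaxed molecules of the two sides at ωB97M-V/def2-TZVP//B3LYP-D3(BJ)/def2-SVP in the gas phase lies 22.6 kcal/mol over the calculated value.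

The same saddle point can be quoted in other kinds of energy, and we walk through them in turn. For the zero-point term, going from electronic energy to electronic energy with zero-point energy at B3LYP-D3(BJ)/def2-SVP in the gas phase moves the barrier, counted from the separated molecules, by 0.7 kcal/mol, which counts as about the same. The enthalpy of activation is the difference in heat content between the transition state and the starting point, thermal terms included. For that step, going from electronic energy to enthalpy at B3LYP-D3(BJ)/def2-SVP in the gas phase moves the barrier, counted from the separated molecules, by 0.2 kcal/mol, which counts as about the same. Free energy is the next kind: going from electronic energy to free energy (harmonic, 1 atm) at B3LYP-D3(BJ)/def2-SVP in the gas phase raises the barrier, counted from the separated molecules, by 14.5 kcal/mol. With the low modes treated after Grimme, we write down a 24.8 kcal/mol barrier in free energy (low modes after Grimme, 1 atm) above the separated molecules at ωB97M-V/def2-TZVP//B3LYP-D3(BJ)/def2-SVP in the gas phase. Changing the standard state, the calculation has a 22.9 kcal/mol barrier in free energy (low modes after Grimme, 1 M) above the separated molecules at ωB97M-V/def2-TZVP//B3LYP-D3(BJ)/def2-SVP in the gas phase.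

What remains is the starting point of the count. The two partners form a complex on their way in, and from there we find a 14.6 kcal/mol barrier in electronic energy above the complex of the two partners at ωB97M-V/def2-TZVP//B3LYP-D3(BJ)/def2-SVP in the gas phase. In free energy from that same zero, the entry is a 16.6 kcal/mol barrier in free energy (low modes after Grimme, 1 atm) above the complex of the two partners at ωB97M-V/def2-TZVP//B3LYP-D3(BJ)/def2-SVP in the gas phase. As for the distance between the two zeros at the level of the geometries, counted from the complex of the two partners the barrier in electronic energy at B3LYP-D3(BJ)/def2-SVP in the gas phase is 6.5 kcal/mol higher than counted from the separated molecules. Keep basis-set superposition in mind: with a double-zeta basis, partners that sit close use each other's basis functions, so the complex and the saddle point both come out a few kcal/mol too low relative to the separated molecules.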